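Student: If a paper quotes one barrier for this ring closure, how much does that number depend on the level that produced it?

Tutor: Let us begin with the molecule itself, `N[C:3](=[O:7])[C:5](O)=[CH2:9]`. C3 is the carbon of an amide group: it carries the amino group and the double bond to O7. Its neighbour C5 carries a hydroxyl group and a double bond to the terminal methylene carbon C9. The chain that matters therefore runs O7, C3, C5, C9, four atoms with a double bond at each end and a single bond in the middle.

Now look at the product, `N[C:3]1=[C:5](O)[CH2:9][O:7]1`. The two ends of that chain have been joined: C9-O7 forms. C3-O7 drops to a single bond and C5-C9 drops to a single bond, while C3-C5 rises to a double bond. The amino group stays on C3 and the hydroxyl group stays on C5; neither takes part in the drawn changes. At the saddle point the reacting atoms form a ring of four atoms, the same four we have just walked along.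

That settles what happens. Before any energy, the convention: energies are given in electronic energy at B3LYP-D3(BJ)/def2-SVP in the gas phase, unless something else is named, and a barrier is counted from the minimum at the reactant end of the path. The saddle point and the minima on both sides of it were optimised at that level, and every other level is a single point on those geometries.

How high is the climb at the geometry's own level? The calculation gives a 68.1 kcal/mol barrier in electronic energy above the minimum at the reactant end of the path at B3LYP-D3(BJ)/def2-SVP in the gas phase. And where does the product end lie? The calculation gives a reaction energy of 48.1 kcal/mol in electronic energy between the minima at the two ends of the path at B3LYP-D3(BJ)/def2-SVP in the gas phase.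

Your question can now be put precisely. What does the barrier become when the functional changes, and when the basis set changes with it?

Take the same functional and basis set without the dispersion term. Here going from B3LYP-D3(BJ)/def2-SVP to B3LYP/def2-SVP//B3LYP-D3(BJ)/def2-SVP, in electronic energy in the gas phase, moves the barrier, counted from the minimum at the reactant end of the path, by 0.6 kcal/mol, which counts as about the same. For the reaction energy the calculation gives a reaction energy of 47.1 kcal/mol in electronic energy between the minima at the two ends of the path at B3LYP/def2-SVP//B3LYP-D3(BJ)/def2-SVP in the gas phase.

Next comes another functional with another basis set. In this case going from B3LYP-D3(BJ)/def2-SVP to M06-2X/def2-TZVP//B3LYP-D3(BJ)/def2-SVP, in electronic energy in the gas phase, raises the barrier, counted from the minimum at the reactant end of the path, by 1.4 kcal/mol. The product end comes out with a reaction energy of 44.1 kcal/mol in electronic energy between the minima at the two ends of the path at M06-2X/def2-TZVP//B3LYP-D3(BJ)/def2-SVP in the gas phase.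

Then a third functional, in that same second basis set. Here going from B3LYP-D3(BJ)/def2-SVP to ωB97M-V/def2-TZVP//B3LYP-D3(BJ)/def2-SVP, in electronic energy in the gas phase, moves the barrier, counted from the minimum at the reactant end of the path, by 0.6 kcal/mol, which counts as about the same. The calculation gives a reaction energy of 44.9 kcal/mol in electronic energy between the minima at the two ends of the path at ωB97M-V/def2-TZVP//B3LYP-D3(BJ)/def2-SVP in the gas phase.

To see the four barriers side by side: on the geometries optimised at B3LYP-D3(BJ)/def2-SVP, the saddle point's and those of the minima on both sides, the barrier in electronic energy above the minimum at the reactant end of the path in the gas phase comes to 67.4 kcal/mol at B3LYP/def2-SVP, 69.5 kcal/mol at M06-2X/def2-TZVP, 67.4 kcal/mol at ωB97M-V/def2-TZVP and 68.1 kcal/mol at B3LYP-D3(BJ)/def2-SVP.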